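Five atoms make up the ring in which the bonds change, and the reaction as drawn carries their labels: `C/[N+:2]([O-:8])=[CH:1]/c1cccs1.N#CC[CH:7]=[CH2:9]>>C[N:2]1[O:8][C@@H:7](CC#N)[CH2:9][C@@H:1]1c1cccs1`. As drawn, from left to right, this step is a 1,3-dipolar cycloaddition of a nitrone to an alkene. The nitrone `C/[N+:2]([O-:8])=[CH:1]/c1cccs1` brings three of the five atoms: C1, which bears the thiophene ring; N2, which bears the methyl group and the formal positive charge; and O8, which bears the formal negative charge. The alkene `N#CC[CH:7]=[CH2:9]` brings the other two: the methylene end C9 and C7, which bears the cyanomethyl group.

Two bonds form, C1-C9 and O8-C7, and each joins one partner to the other. The nitrone's drawn double bond is C1-N2, and the alkene's is C9-C7; each drops to a single bond. The bonds of the thiophene ring and the cyano group are drawn alike on both sides. The product `C[N:2]1[O:8][C@@H:7](CC#N)[CH2:9][C@@H:1]1c1cccs1` has a five-membered ring that runs N2, O8, C7, C9, C1 and back to N2, with the methyl group on N2, the thiophene ring on C1 and the cyanomethyl group on C7. The path discussed in this case is the endo one, with the cyanomethyl group as the reference group.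

The drawing settles which atoms are joined. The height of the barrier and the place of the transition state along the path remain open, and for these the discussion turns to the calculation. The level is B3LYP-D3(BJ)/def2-SVP in the gas phase, the energies are given in electronic energy and a barrier is counted from the complex of the two partners, unless something else is named. Bond orders are Wiberg bond orders in the IAO basis and charges are IAO charges. The path runs in one stage.

Along the climb, the atoms to watch are the pair C1 and C9 and the pair O8 and C7. 51% into the stretch of the path in which the bonds change, the electronic energy at B3LYP-D3(BJ)/def2-SVP in the gas phase stands at 23.4 kcal/mol above the complex of the two partners; C1-C9 is 2.13 Å long (bond order 0.43), O8-C7 is 2.04 Å long (0.38). Where does the transition state lie? The transition state lies at 52% of the stretch of the path in which the bonds change. How high is the barrier there? The calculation gives a barrier of 23.5 kcal/mol in electronic energy above the complex of the two partners at B3LYP-D3(BJ)/def2-SVP in the gas phase. Beside it stands a barrier of 25.0 kcal/mol in electronic energy above the complex of the two partners at ωB97M-V/def2-TZVP//B3LYP-D3(BJ)/def2-SVP in the gas phase. How far have the bond changes come at this saddle point? Judged by how far the bond changes have come at the transition state, 44% on average (under 40% early, over 60% late), the transition state is central; the per cent of the stretch says where it lies on the way, which is another measure.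

Beyond the saddle point, C1-C9 and O8-C7 remain the bonds to look at. 76% into the stretch of the path in which the bonds change, the electronic energy at B3LYP-D3(BJ)/def2-SVP in the gas phase stands at 14.1 kcal/mol above the complex of the two partners; C1-C9 is 1.82 Å long (bond order 0.78), O8-C7 is 1.82 Å long (0.67). From the point at 76% of that stretch the energy has 24.5 kcal/mol yet to fall to the minimum at the product end of the path. The calculation arrives at a -10.4 kcal/mol reaction energy in electronic energy between the minima at the two ends of the path at B3LYP-D3(BJ)/def2-SVP in the gas phase. With the geometries unchanged, a better level, ωB97M-V/def2-TZVP, gives this step a reaction energy of -19.6 kcal/mol.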